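`O=[C:9]=[CH2:3].BrC=[C:7]=[O:4]`

The forecaster reasoned that the methylene carbon C3 would be the nucleophilic end of its molecule and would attack the central carbon C7 of the other one. Let us put both molecules on the board and look at what that opening thought has to work with.

As drawn, from left to right, this step is a [2+2] cycloaddition of two ketenes to a 4-alkylidene beta-lactone (the diketene type). Partner A is `[CH2:3]=[C:9]=O`, which bears C3 and C9, and partner B is `[O:4]=[C:7]=CBr`, which bears O4 and C7.

Each partner has two cumulated double bonds, and we can read the changes straight off the drawing. Partner A brings the double bond C3-C9, and partner B brings the double bond C7-O4. The new bonds are C3-C7 and C9-O4. In the same step C3-C9 drops to a single bond, and C7-O4 drops to a single bond. Partner B also carries the bromine, on the carbon that is double-bonded to C7. The drawn product has a four-membered ring with an exocyclic double bond. We mark the four reacting atoms C3, C9, C7 and O4 on the board, and these are the atoms we follow from here on.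

Now we return to the forecaster's chain of thought. The forecaster argued that C7 would be strongly electron poor between its oxygen and the bromine-bearing carbon. The forecaster expected O4 to swing toward C9 as the electrophilic site of partner A. It reasoned that the two bonds would join complementary sites and that the two events would come apart in time. The forecaster pictured C3-C7 as the bond that organises the electron flow. That bond should form first and should be fairly short at the saddle point, while C9-O4 should lag and should still be long. The forecaster concluded that one bond would be largely made while the other would have barely begun. The forecaster judged that the transition state would be central overall. The bromine should help by pulling density from C7, and it should stabilise the negative charge on the enolate-like fragment. The forecaster assumed that bringing two cumulenes into a tight geometry would still cost free energy.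

Now to the calculation, and to the geometry before anything else. The optimised saddle point has a C3-C7 distance of 1.64 Å at the transition state. The forecast of 1.85 Å for C3-C7 came out 0.21 Å too long. For the carbon-oxygen contact the same structure has a C9-O4 distance of 2.42 Å, and the forecast of 2.40 Å for C9-O4 came out 0.02 Å too short, which counts as a hit. We measure the same two distances once the ring is closed, and the structure there has a C3-C7 distance of 1.50 Å at the product end of the path and a C9-O4 distance of 1.40 Å.

How far have the bonds come at the saddle point? The bond orders are of Wiberg's kind, in the IAO basis and the charges are IAO charges, at B3LYP-D3(BJ)/def2-SVP. There the calculation assigns C3-C7 with a bond order of 0.73 at the transition state and C9-O4 with a bond order of 0.14. On the two bonds that are drawn double in the partners, we find C3-C9 with a bond order of 1.21 and C7-O4 with a bond order of 1.46. In terms of progress, C3-C7 stands at 73% of its change in bond order, and C9-O4 stands at 14% of its change in bond order. The two forming bonds have made 43% of their change in bond order on average. The blind forecast that the transition state would be central holds: this is a central transition state. Along the path itself, along the path C3-C7 changes before C9-O4, and the path runs in one stage. On the frontier orbitals of the two partners, the gap from the HOMO of partner B to the LUMO of partner A at B3LYP-D3(BJ)/def2-SVP, 5.4 eV, is larger than the gap from the HOMO of partner A to the LUMO of partner B at B3LYP-D3(BJ)/def2-SVP, 4.4 eV.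

That leaves the energies, the last thing on the board. The level is ωB97M-V/def2-TZVP//B3LYP-D3(BJ)/def2-SVP in the gas phase and the energies are given in free energy (harmonic, 1 atm), unless something else is named; a barrier is counted from the complex of the two partners. With the ring closed we arrive at a reaction energy in free energy (harmonic, 1 atm) between the minima at the two ends of the path at ωB97M-V/def2-TZVP//B3LYP-D3(BJ)/def2-SVP in the gas phase that comes to -19.6 kcal/mol. The climb to the saddle point comes out as a barrier of 24.1 kcal/mol in free energy (harmonic, 1 atm) above the complex of the two partners at ωB97M-V/def2-TZVP//B3LYP-D3(BJ)/def2-SVP in the gas phase. The blind forecast of 33.0 kcal/mol for the barrier in free energy (harmonic, 1 atm) above the complex of the two partners at ωB97M-V/def2-TZVP//B3LYP-D3(BJ)/def2-SVP in the gas phase came out 8.9 kcal/mol too high.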